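`C[Si](C)(C)[C:6]1=[CH:10][C@@H:4]2[O:1][C:8](=O)[C@H:9]1[CH:11]=[C:5]2C(F)F`

Take nothing on trust and begin with the drawing. The trimethylsilyl group sits on C6, and C6 is bonded to C9. The difluoromethyl group sits on C5, and C5 is bonded to C4. C4 carries the ring oxygen O1, C9 carries the carbonyl carbon C8, and O1 is bonded to C8, so these two atoms bridge the six-membered carbon ring. That ring holds two double bonds, C6-C10 and C11-C5. The step in full: `C[Si](C)(C)[C:6]1=[CH:10][C@@H:4]2[O:1][C:8](=O)[C@H:9]1[CH:11]=[C:5]2C(F)F>>C[Si](C)(C)[c:6]1[cH:10][cH:4][c:5](C(F)F)[cH:11][cH:9]1.O=[C:8]=[O:1]`

The step drawn here, read from left to right, is a retro-Diels-Alder loss of carbon dioxide from the bicyclic adduct of a 2-pyrone and an alkyne.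

Two bonds break, C9-C8 and C4-O1. On the right stand `C[Si](C)(C)c1ccc(C(F)F)cc1` and `O=C=O`.

What should one expect from these structures alone? The forecaster expected a path in one stage, with a single transition state and no intermediate. It reasoned that a stable linear carbon dioxide and a new benzene ring would make the step strongly exothermic, and it concluded that the transition state should be early. The forecaster thought that the barrier should be eased by an allowed six-electron array and by a benzene ring already felt at the transition state. It argued that the carbon-oxygen bond at C4 should be weaker than the carbon-carbon bond at C9, and it expected C4-O1 to run ahead of C9-C8 along the path.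

Now to the calculation. What follows is electronic energy at B3LYP-D3(BJ)/def2-SVP in the gas phase wherever nothing else is named, with each barrier counted from the minimum at the reactant end of the path. Bond orders are Wiberg bond orders in the IAO basis.

Does the path pause anywhere between its two ends? The blind forecast that the path would run in one stage holds: the path has a single stage. Where on that path does the transition state lie? The transition state comes at 35% of the stretch of the path in which the bonds change. And by the bonds themselves, how far has the change come there? The blind forecast that the transition state would be early holds: judged by how far the bond changes have come at the transition state, 39% on average (under 40% early, over 60% late), the transition state is early; the per cent of the stretch says where it lies on the way, which is another measure.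

The two bonds to inspect at that point are C9-C8 and C4-O1: 35% into the stretch of the path in which the bonds change, the electronic energy at B3LYP-D3(BJ)/def2-SVP in the gas phase stands at 14.6 kcal/mol above the minimum at the reactant end of the path; C9-C8 is 1.73 Å long (bond order 0.66), C4-O1 is 1.93 Å long (0.44). Do C4-O1 and C9-C8 change together, or one after the other? The blind forecast that C4-O1 would change before C9-C8 along the path holds: along the path C4-O1 changes before C9-C8. Taken bond by bond, C4-O1 reaches half of its change at 35% of the stretch of the path in which the bonds change, and C9-C8 reaches half of its change at 51% of that stretch.

How high is the top of this path, then? The calculation gives a 19.9 kcal/mol barrier in electronic energy above the minimum at the reactant end of the path at ωB97M-V/def2-TZVP//B3LYP-D3(BJ)/def2-SVP in the gas phase. Beside it stands a 14.6 kcal/mol barrier in electronic energy above the minimum at the reactant end of the path at B3LYP-D3(BJ)/def2-SVP in the gas phase. The blind forecast of 27.0 kcal/mol for the barrier in electronic energy above the minimum at the reactant end of the path at B3LYP-D3(BJ)/def2-SVP in the gas phase lies 12.4 kcal/mol over the calculated value.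

What is left of C9-C8 and C4-O1 further along? 95% into the stretch of the path in which the bonds change, the electronic energy at B3LYP-D3(BJ)/def2-SVP in the gas phase stands at 22.3 kcal/mol below the minimum at the reactant end of the path; C9-C8 is 2.34 Å long (bond order 0.09), C4-O1 is 2.38 Å long (0.02). At 95% of that stretch the path is not yet at its end: the energy there lies 28.2 kcal/mol above the minimum at the product end of the path. The step as drawn carries a reaction energy of -50.5 kcal/mol in electronic energy between the minima at the two ends of the path at B3LYP-D3(BJ)/def2-SVP in the gas phase.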